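Which bonds have to be made and broken between the labelled atoms of `FC(F)(F)[C:2](/[CH:3]=[CH:8]\[CH:4]=[CH2:7])=[O:1]>>FC(F)(F)[C:2]1=[CH:3][CH:8]=[CH:4][CH2:7][O:1]1`? As drawn, from left to right, this step is a 6 pi electrocyclic ring closure. One new bond has to be made, C7-O1, and the drawing shows no bond breaking outright; the remaining changes are shifts of double bonds. On the left stands an open-chain ketone, `[CH2:7]=[CH:4]/[CH:8]=[CH:3]\[C:2](=[O:1])C(F)(F)F`. Its carbonyl carbon C2 carries the trifluoromethyl group and a four-carbon chain that runs C3, C8, C4, C7. The double bond C8-C3 is drawn cis, with C2 and C4 on the same side of it, and C7-C4 is the other double bond of the chain. C3, C8 and C4 each carry one hydrogen, and C7 is a methylene end with two. O1 is the carbonyl oxygen, bonded to C2 alone. On the right stands a six-membered ring with one oxygen, a pyran, `FC(F)(F)[C:2]1=[CH:3][CH:8]=[CH:4][CH2:7][O:1]1`, made up of O1, C2, C3, C8, C4 and C7. C2-O1 drops to a single bond, C3-C2 rises to a double bond, C8-C3 drops to a single bond, C4-C8 rises to a double bond, and C7-C4 drops to a single bond. O1 is now bonded to two carbons, C2 and C7, and C2, with the trifluoromethyl group on it, is an alkene carbon of the ring. One set of geometries, optimised at B3LYP-D3(BJ)/def2-SVP, serves both levels; the comparison is of electronic energies in the gas phase; a reaction energy is the difference between the reactant and the product, each at its lowest located minimum. This step's reaction energy reads -1.6 kcal/mol at B3LYP-D3(BJ)/def2-SVP and 0.6 kcal/mol at B3LYP-D3(BJ)/def2-TZVP; that is a shift of +2.2 kcal/mol; so the reaction energy changes sign with the level. Among the 178 steps counted for this class, the median shift is +2.9 kcal/mol and eight of ten fall between +2.0 kcal/mol and +3.5 kcal/mol; among those counted, this step lies inside that span. For a further step in this class, its reaction energy at B3LYP-D3(BJ)/def2-SVP plus 2.9 kcal/mol stands for the one at B3LYP-D3(BJ)/def2-TZVP, with a margin of 0.9 kcal/mol (how far the span above reaches from its median); the margin tells how well the one level can stand in for the other in this class, not how accurate either is. Worked on this step, -1.6 kcal/mol plus 2.9 kcal/mol makes 1.3 kcal/mol; the calculation at B3LYP-D3(BJ)/def2-TZVP has 0.6 kcal/mol, 0.7 kcal/mol away, inside the margin. With the geometries unchanged, a better level, ωB97M-V/def2-TZVP, gives this step a reaction energy of -4.2 kcal/mol. In electronic energy the step is therefore downhill, not uphill.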